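`Clc1cccc([C@H:8]2[CH:4]=[CH:3][CH2:6][N:1]=[N:7]2)c1>>Clc1cccc(/[CH:8]=[CH:4]/[CH:3]=[CH2:6])c1.[N:1]#[N:7]`

`c1cc([C@H:8]2[CH:4]=[CH:3][CH2:6][N:1]=[N:7]2)co1>>c1cc(/[CH:8]=[CH:4]/[CH:3]=[CH2:6])co1.[N:7]#[N:1]`

One class holds both reactions shown: taken from left to right as drawn, either one is a retro-Diels-Alder loss of dinitrogen from a 3,6-dihydropyridazine to a diene.

The single change between the two structures is the group on C8: the 3-chlorophenyl member carries a 3-chlorophenyl group there, the 3-furyl member a 3-furyl group. On the left-hand side of each member stands one molecule, a six-membered ring that holds two neighbouring nitrogen atoms and one carbon-carbon double bond. On the right-hand side stand two molecules: dinitrogen and an open four-carbon diene bearing the group at one end. In both members the bonds C8-N7 and C6-N1 break, so the ring is gone and neither nitrogen atom has a bond to carbon. C8-C4 and C3-C6 are single on the left-hand side and double on the right-hand side, C4-C3 drops to a single bond, and N1-N7, drawn double on the left-hand side, is a triple bond on the right-hand side. The group stands directly on C8, an atom whose bonds change, on both sides: on the left-hand side C8 is a ring carbon bonded to N7 and C4, on the right-hand side it is the chain end double-bonded to C4. Three carbon-carbon bonds separate C8 from C6 on each side.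

The reaction energies compared come from the single level B3LYP-D3(BJ)/def2-SVP, for the gas phase; either member's reaction energy is a difference between the separate, relaxed molecules of the two sides: right-hand side less left-hand side; reactants and products keep the structures optimised at B3LYP-D3(BJ)/def2-SVP, where their harmonic frequencies are computed as well; lower means more negative or less positive, and a lower member is named only where the two differ by more than 1.0 kcal/mol; free energy is meant at 298.15 K, with each molecule as an ideal gas at 1 atm; two product molecules have more free motion than the one reactant had, and only the free energy counts that gain of entropy. The 3-chlorophenyl member's reaction energy in electronic energy amounts to -37.7 kcal/mol, the 3-furyl member's to -39.1 kcal/mol, so that the 3-furyl member lies 1.4 kcal/mol lower. The reaction energies in free energy are -52.9 kcal/mol (the 3-chlorophenyl member) and -54.0 kcal/mol (the 3-furyl member); the difference comes to 1.1 kcal/mol, and the lower value belongs to the 3-furyl member. On paper, the 3-furyl member's reaction forwards and the 3-chlorophenyl member's backwards add up to an exchange, whose energy is the 3-furyl member's reaction energy less the 3-chlorophenyl member's. The step from electronic energy to free energy changes the reaction energy of the 3-chlorophenyl member by -15.2 kcal/mol and that of the 3-furyl member by -14.9 kcal/mol; with its sign, the difference is -1.4 kcal/mol before and -1.1 kcal/mol after the change, 0.3 kcal/mol apart. For this class the count runs over 315 pairs, which draw on 253 reactions: a pair's difference changes by a median of 0.4 kcal/mol, against 14.8 kcal/mol for a reaction energy alone, both as sizes; in eight pairs out of ten the change is 0.8 kcal/mol or less; 240 pairs can be ranked in electronic energy, and in free energy the ranking is unchanged in 216, reversed in none and lost, as too close, in 24; that count includes this pair. Given a further pair from this class, carry the difference in electronic energy over unchanged; eight times out of ten the difference in free energy lies within 0.8 kcal/mol of that; the ranking is kept in 216 of 240 ranked pairs; one reaction energy alone shifts by 14.8 kcal/mol in the median, at least double the 0.4 kcal/mol of a difference; agreement between the two settings is counted; the accuracy of the harmonic treatment is a separate matter. For this pair the rule is off by 0.3 kcal/mol, a miss within the 0.8 kcal/mol that covers eight pairs in ten; and the 3-furyl member keeps the lower reaction energy from electronic energy to free energy.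

How often such an estimate holds was counted on some computed cases of the class; for further cases it may hold less often.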